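The forecaster saw the structures and the bonds that change, with every number of the calculation hidden. The reaction as drawn is `CCC[C:5](=[O:7])[CH:6]=[C:4]=[O:8].C1C[C:3](=[O:10])C1>>CCC[C:5]1=[CH:6][C:4](=[O:8])[O:10][C:3]2(CCC2)[O:7]1`. The step drawn here, read from left to right, is a [4+2] cycloaddition of an alpha-oxoketene with a carbonyl compound to a 1,3-dioxin-4-one. Partner A is `CCC[C:5](=[O:7])[CH:6]=[C:4]=[O:8]`, which bears C4, C5, C6, O7 and O8, and partner B is `[O:10]=[C:3]1CCC1`, which bears C3 and O10.

Which atoms are involved? C4 is the central carbon of the ketene unit, with O8 on it and C6 beside it, and C5 carries the propyl chain and O7. Two bonds form, O7-C3 and C4-O10. C5-C6 rises to a double bond, while C6-C4, O7-C5 and C3-O10 each drop to a single bond. The product holds a six-membered ring that shares one carbon with the four-membered ring of the ketone.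

What should the transition state look like? The forecaster reasoned that C4 would be the most electrophilic site and that O10 would be the nucleophilic end of partner B. It thought that O7 would be a weak nucleophile and that C3 would become electrophilic mainly once charge had been pushed onto O10. The forecaster therefore expected a tight C4-O10 contact and a long O7-C3 contact at the transition state. It concluded that the transition state would be central in bonding progress.

How high should the barrier be? The forecaster judged that partner B would be a willing partner among ketones and that ketones would still be less reactive than aldehydes. It reasoned from there to a definite figure for the barrier above the complex.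

Now the calculation, and first the energies. Here unless something else is named, an energy here is a free energy (low modes after Grimme, 1 atm) at ωB97M-V/def2-TZVP on geometries from B3LYP-D3(BJ)/def2-SVP in the gas phase, and a barrier is counted from the complex of the two partners. What shape does the path have? The path has a single stage, and its saddle point has a single imaginary frequency of 163i cm-1. Between the two ends of the path lies a -14.9 kcal/mol reaction energy in free energy (low modes after Grimme, 1 atm) between the minima at the two ends of the path at ωB97M-V/def2-TZVP//B3LYP-D3(BJ)/def2-SVP in the gas phase. The climb to the saddle point is a barrier in free energy (low modes after Grimme, 1 atm) above the complex of the two partners at ωB97M-V/def2-TZVP//B3LYP-D3(BJ)/def2-SVP in the gas phase that comes to 12.5 kcal/mol. The blind forecast of 22.0 kcal/mol for the barrier in free energy (low modes after Grimme, 1 atm) above the complex of the two partners at ωB97M-V/def2-TZVP//B3LYP-D3(BJ)/def2-SVP in the gas phase was 9.5 kcal/mol too high.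

What do the two new contacts measure at the saddle point? The optimised structure has O7-C3 measuring 2.22 Å at the transition state. The forecast of 2.30 Å for O7-C3 was 0.08 Å too long, which counts as a hit. The second contact is C4-O10 measuring 1.94 Å. The forecast of 1.72 Å for C4-O10 was 0.22 Å too short. For scale, the path ends with O7-C3 measuring 1.43 Å at the product end of the path and C4-O10 measuring 1.39 Å.

What does each partner pay to reach its shape at the saddle point? Partner A needs 15.7 kcal/mol of electronic energy to distort partner A into its transition-state shape at B3LYP-D3(BJ)/def2-SVP in the gas phase. Partner B needs 3.0 kcal/mol of electronic energy to distort partner B into its transition-state shape at B3LYP-D3(BJ)/def2-SVP in the gas phase. Set against these costs stands an electronic interaction energy of -21.8 kcal/mol between the two distorted partners at the transition state at B3LYP-D3(BJ)/def2-SVP in the gas phase.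

Which pair of frontier orbitals stands closest? The gap from the HOMO of partner B to the LUMO of partner A at B3LYP-D3(BJ)/def2-SVP, 5.1 eV, is smaller than the gap from the HOMO of partner A to the LUMO of partner B at B3LYP-D3(BJ)/def2-SVP, 6.2 eV.

How far have the bonds come at the saddle point? For this question, the bond orders are of Wiberg's kind, in the IAO basis and the charges are IAO charges, at B3LYP-D3(BJ)/def2-SVP. The two new contacts carry a bond order of 0.15 for O7-C3 at the transition state and a bond order of 0.30 for C4-O10. Around the ring stand a bond order of 1.62 for O7-C5, a bond order of 1.44 for C6-C4 and a bond order of 1.65 for C3-O10. In terms of progress, O7-C3 stands at 16% of its change in bond order, and C4-O10 stands at 31% of its change in bond order. The two forming bonds have made 23% of their change in bond order on average. The structure also has a synchronicity of 0.68 at the transition state. The blind forecast that the transition state would be central does not hold: the saddle point is early.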